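As drawn, the reactant `C=C[C:2]12O[N:5]1[C:9](N)=[CH:3]2` is a fused bicycle. C2 and N5 belong to a three-membered ring whose remaining member is the oxygen, and they also belong to a four-membered ring completed by C9 and C3. C2 carries a vinyl group, C9 carries an amino group, and C3 bears a hydrogen. The bond shared by the two rings is C2-N5, and it breaks. With that bond gone, the oxygen, N5, C9, C3 and C2 lie in one five-membered ring, which is the ring of the product `C=C[c:2]1o[n:5][c:9](N)[cH:3]1`. The vinyl and amino groups stay where they were.

What would one expect from these structures alone? The forecaster reasoned that opening two small rings into a planar heterocycle should release a great deal of energy. It reasoned that the saddle point should therefore look like the reactant, and that the reorganisation of the ring would come after it. The forecaster argued that the amino group on C9 would support positive character arising at that carbon. It thought that the oxygen and the vinyl group on C2 could spread out whatever charge collects there. The forecaster concluded that the barrier should lie beneath that of an unassisted cyclobutene opening. The forecaster also assumed that the electronic reorganisation would follow the single breaking bond continuously, so that no intermediate should appear.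

Two conventions are needed for following the path. On energies, barriers are counted from the minimum at the reactant end of the path; unless something else is named they are given in electronic energy, in the gas phase, at B3LYP-D3(BJ)/def2-SVP. On bonding, by bond order is meant the Wiberg bond order in the IAO basis.

The quantity to watch from the reactant end onward is the fusion bond itself. In the calculation, at 24% of the stretch of the path in which the bonds change the electronic energy at B3LYP-D3(BJ)/def2-SVP in the gas phase is 8.1 kcal/mol above the minimum at the reactant end of the path, with C2-N5 at 1.63 Å (bond order 0.78). The next matter is where along this stretch the energy reaches its maximum. For the location of the saddle point, the transition state lies at 76% of the stretch of the path in which the bonds change. Regarding its position, the blind forecast that the transition state would be early does not hold: judged by how far the bond changes have come, the transition state is late.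

How high is that maximum? The path passes over a 16.4 kcal/mol barrier in electronic energy above the minimum at the reactant end of the path at B3LYP-D3(BJ)/def2-SVP in the gas phase. A single-point evaluation on the same geometries yields an 18.6 kcal/mol barrier in electronic energy above the minimum at the reactant end of the path at ωB97M-V/def2-TZVP//B3LYP-D3(BJ)/def2-SVP in the gas phase. The blind forecast of 15.0 kcal/mol for the barrier in electronic energy above the minimum at the reactant end of the path at B3LYP-D3(BJ)/def2-SVP in the gas phase was 1.4 kcal/mol too low, which counts as a hit.

Beyond the saddle point, the thing to look at is again the separation of C2 and N5, now close to the product end of the stretch. There, at 94% of the stretch of the path in which the bonds change the electronic energy at B3LYP-D3(BJ)/def2-SVP in the gas phase is 14.0 kcal/mol above the minimum at the reactant end of the path, with C2-N5 at 1.93 Å (bond order 0.22). As to the form of the profile, the blind forecast that the path would run in one stage holds: the path runs in one stage.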